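Study notes on one step, so I can rebuild it later from the drawing alone.

Start at the reactant end, with every bond still as drawn. One partner is `[CH2:8]=[CH:6][O-:7]`: O7 carries a formal negative charge and a single bond to C6, and C6 is double-bonded to C8, a methylene end. The other partner is `N#CCO[C:3](=O)[CH:9]=[CH2:2]`: C2 is a methylene end too, double-bonded to C9; C9 is bonded to C3; and C3 is the carbon of the ester group, whose single-bonded oxygen leads through a methylene group to the cyano group. The whole step as drawn: `[CH2:8]=[CH:6][O-:7].N#CCO[C:3](=O)[CH:9]=[CH2:2]>>N#CCO/[C:3]([O-])=[CH:9]\[CH2:2][CH2:8][CH:6]=[O:7]`.

The step drawn here, read from left to right, is a Michael addition of an enolate or phenolate through carbon.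

Now compare the two sides atom by atom. C8-C2 forms; it is the one new bond, and it joins the two methylene ends. No bond breaks in the drawing. In the partner that holds O7, C8-C6 drops to a single bond and C6-O7 rises to a double bond, which leaves C6 as the carbon of an aldehyde group. In the ester partner, C2-C9 drops to a single bond, C9-C3 rises to a double bond, and the bond from C3 to its carbonyl oxygen drops to a single bond. The formal negative charge stands on O7 on the left side and, on the right side, on the oxygen bonded to C3. The cyano group and its chain are drawn alike on both sides.

Two conventions for these notes. Energies are given in electronic energy at B3LYP-D3(BJ)/ma-def2-SVP (with p functions on hydrogen) in a conductor-like polarizable continuum model of dimethyl sulfoxide, unless something else is named, and a barrier is counted from the complex of the two partners; the geometries were optimised in that medium too. Also, by bond order is meant the Wiberg bond order in the IAO basis, by charge the IAO charge.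

C8 and C2 are the atoms to watch. Where do they stand at the opening point of the stretch, and at what energy? At 2% of the stretch of the path in which the bonds change the electronic energy at B3LYP-D3(BJ)/ma-def2-SVP (with p functions on hydrogen) in a conductor-like polarizable continuum model of dimethyl sulfoxide is 0.5 kcal/mol above the complex of the two partners, with C8-C2 at 2.78 Å (bond order 0.11).

Where does the transition state lie? The transition state comes at 41% of the stretch of the path in which the bonds change. How high is it? The calculation has a barrier in electronic energy above the complex of the two partners at B3LYP-D3(BJ)/ma-def2-SVP (with p functions on hydrogen) in a conductor-like polarizable continuum model of dimethyl sulfoxide that comes to 1.7 kcal/mol. Beside it stands a barrier in electronic energy above the complex of the two partners at ωB97M-V/def2-TZVP//B3LYP-D3(BJ)/ma-def2-SVP (with p functions on hydrogen) in a conductor-like polarizable continuum model of dimethyl sulfoxide that comes to 5.2 kcal/mol.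

How far has the bond change come at that saddle point? Judged by how far the bond change has come at the transition state, 27% (under 40% early, over 60% late), the transition state is early; the per cent of the stretch says where it lies on the way, which is another measure.

Back to C8-C2. What length and bond order does it have at the next point of the stretch worth noting? At 51% of the stretch of the path in which the bonds change the electronic energy at B3LYP-D3(BJ)/ma-def2-SVP (with p functions on hydrogen) in a conductor-like polarizable continuum model of dimethyl sulfoxide is 1.4 kcal/mol above the complex of the two partners, with C8-C2 at 2.21 Å (bond order 0.40). The point at 51% of that stretch is not the path's end: its energy stands 16.5 kcal/mol above the minimum at the product end of the path. The step comes with a -15.1 kcal/mol reaction energy in electronic energy between the minima at the two ends of the path at B3LYP-D3(BJ)/ma-def2-SVP (with p functions on hydrogen) in a conductor-like polarizable continuum model of dimethyl sulfoxide.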